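`N#Cc1ccc(/[N:8]=[CH:5]/[C:2]2=[C:7]([CH3:6])CCC2)cc1>>N#Cc1ccc([NH:8]/[CH:5]=[C:2]2/CCC[C:7]2=[CH2:6])cc1`

`C1CC(/[N:8]=[CH:5]/[C:2]2=[C:7]([CH3:6])CCC2)C1>>C1CC([NH:8]/[CH:5]=[C:2]2/CCC[C:7]2=[CH2:6])C1`

The pair shown is made of two reactions of a single class: each time, from left to right as drawn, a [1,5] sigmatropic shift of hydrogen from a methyl group, cis to the imine carbon and facing the lone pair of nitrogen, to the nitrogen of a 1-azadiene, giving a dienamine.

The 4-cyanophenyl member and the cyclobutyl member share one core and one change in it. On the left-hand side of each stands a five-membered carbon ring with a double bond C7-C2. C7 carries the methyl carbon C6 with its hydrogen H6, and C2 carries the imine carbon C5, which is double-bonded to N8. On the right-hand side of each, C7 and C2 both have a double bond to an atom outside the ring: C7 to C6, now a methylene end, and C2 to C5. C5 has a single bond to N8, and N8 carries the former H6.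

In both members, H6-N8 forms and H6-C6 breaks. C6-C7 and C2-C5 each rise to a double bond, and C7-C2 and C5-N8 each drop to a single bond.

The one group that is changed stands directly on N8, an atom whose bonds change, on the left-hand side and on the right-hand side alike. In the 4-cyanophenyl member it is a benzene ring bonded to N8 through one ring carbon, with the cyano group on the ring carbon opposite. In the cyclobutyl member it is a four-membered carbon ring, also bonded to N8 through one ring carbon.

Only the level changes; the reaction energies stay electronic and in the gas phase; for both members the reaction energy is taken between the reactant and the product, each at its lowest located minimum, right-hand side less left-hand side; lower means further towards the negative; at 1.0 kcal/mol or less apart, two reaction energies are too close to call; reactants and products keep the structures optimised at B3LYP-D3(BJ)/def2-SVP, at whichever level their energy is computed.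

The 4-cyanophenyl member has a reaction energy of 5.1 kcal/mol at B3LYP/def2-SVP, the cyclobutyl member one of 7.7 kcal/mol, so that the 4-cyanophenyl member lies 2.6 kcal/mol lower.

Taken at B3LYP-D3(BJ)/def2-SVP, the reaction energy is 4.2 kcal/mol in the 4-cyanophenyl member's case and 6.7 kcal/mol in the cyclobutyl member's, so that the 4-cyanophenyl member lies 2.5 kcal/mol lower.

The difference, the cyclobutyl member's reaction energy less the 4-cyanophenyl member's, is what a formal exchange would cost or give: the cyclobutyl member's reaction forwards together with the 4-cyanophenyl member's backwards.

Between B3LYP/def2-SVP and B3LYP-D3(BJ)/def2-SVP the shifts in reaction energy are -0.9 kcal/mol for the 4-cyanophenyl member, -1.0 kcal/mol for the cyclobutyl member; that takes the difference from +2.6 kcal/mol to +2.5 kcal/mol: a change of 0.1 kcal/mol.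

For 163 counted pairs from 135 reactions of the class, by size, reaction energies shift by 0.5 kcal/mol in the median and differences change by 0.3 kcal/mol; eight in ten differences change by no more than 1.1 kcal/mol; a lower member can be named at B3LYP/def2-SVP in 123 pairs: at B3LYP-D3(BJ)/def2-SVP the same member is lower in 104, the other in none, and the call is too close in 19; the pairs counted for the class include this pair.

In the case of one more pair from this class, take the difference at B3LYP-D3(BJ)/def2-SVP to be its value at B3LYP/def2-SVP: within 1.1 kcal/mol of that value eight times out of ten; in 104 of the 123 ranked pairs the lower member stays the same; one reaction energy alone shifts by 0.5 kcal/mol in the median, more than the 0.3 kcal/mol of a difference but short of double; the 1.1 kcal/mol reflects how the differences scatter, not how accurate either level is.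

The rule, applied to this pair, misses by 0.1 kcal/mol, within the 1.1 kcal/mol allowed; the 4-cyanophenyl member stays the lower member, at B3LYP/def2-SVP and at B3LYP-D3(BJ)/def2-SVP.

How often such an estimate holds was counted on some computed cases of the class; for further cases it may hold less often.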